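The azide `N#Cc1ccc([N:5]=[N+:9]=[N-:4])cc1` has three nitrogens in a row. N5 carries the phenyl ring with its cyano group in the para position, N9 is the central nitrogen with the formal plus charge, and N4 is the bare terminal nitrogen with the formal minus charge. The alkene `C[CH:2]=[CH2:3]` has two carbons in its double bond. C2 carries the methyl group and one hydrogen, and C3 is a methylene end with two hydrogens.

Either end of the alkene can go to either end of the azide, and that is the fork. The substituted carbon at substituted nitrogen path is `N#Cc1ccc([N:5]=[N+:9]=[N-:4])cc1.C[CH:2]=[CH2:3]>>C[C@H:2]1[N:5](c2ccc(C#N)cc2)[N:9]=[N:4][CH2:3]1`: N5-C2 forms and N4-C3 forms, giving `C[C@@H]1CN=NN1c1ccc(C#N)cc1`. The substituted carbon at terminal nitrogen path is `N#Cc1ccc([N:5]=[N+:9]=[N-:4])cc1.C[CH:2]=[CH2:3]>>C[C@H:2]1[N:4]=[N:9][N:5](c2ccc(C#N)cc2)[CH2:3]1`: N5-C3 forms and N4-C2 forms, giving `C[C@@H:2]1[CH2:3][N:5](c2ccc(C#N)cc2)[N:9]=[N:4]1`. Each drawn product has a ring of five atoms, made of the three nitrogens and the two alkene carbons. In each one N5-N9 drops to a single bond, C2-C3 drops to a single bond, and the double bond of the ring lies between N9 and N4. The two rings differ in the neighbours: the methyl-bearing carbon sits on the aryl-bearing nitrogen in one and on the bare nitrogen in the other.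

The forecaster reasoned that the methyl group would push electron density into the double bond and leave C3 as the more nucleophilic end. The forecaster thought that the cyano group would pull the empty orbital of the azide down in energy. The forecaster reasoned that the filled alkene orbital meeting this empty orbital would be the controlling interaction. The forecaster judged that N4 would be the electrophilic end best matched to C3. The forecaster reasoned that C3 should attach to N4 and C2 to N5. The forecaster expected that placing the methyl-bearing carbon next to the aryl-bearing nitrogen would carry a cost. That cost should offset part of the electronic match. The forecaster expected that the path with C2 on N5 would have the lower barrier, and that the cost would trim the gap and leave the order in place.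

The level is ωB97M-V/def2-TZVP//B3LYP-D3(BJ)/def2-SVP in the gas phase, the energies are given in electronic energy and a barrier is counted from the separated molecules, unless something else is named. On the order of the two barriers, the blind forecast that the substituted carbon at substituted nitrogen path would have the lower barrier holds: the barrier in electronic energy above the separated molecules at ωB97M-V/def2-TZVP//B3LYP-D3(BJ)/def2-SVP in the gas phase on the substituted carbon at terminal nitrogen path, 19.6 kcal/mol, is higher than that on the substituted carbon at substituted nitrogen path, 18.4 kcal/mol. The blind forecast of 2.0 kcal/mol for the gap by which the substituted carbon at substituted nitrogen path would lie below the other, both barriers taken in electronic energy above the separated molecules at ωB97M-V/def2-TZVP//B3LYP-D3(BJ)/def2-SVP in the gas phase, came out 0.8 kcal/mol too large, which counts as a hit.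

Putting the two paths side by side, the barrier in electronic energy above the separated molecules at ωB97M-V/def2-TZVP//B3LYP-D3(BJ)/def2-SVP in the gas phase of the substituted carbon at terminal nitrogen path lies 1.2 kcal/mol above that of the substituted carbon at substituted nitrogen path, and the substituted carbon at substituted nitrogen path is favoured over the substituted carbon at terminal nitrogen path, of the paths computed.

Now the saddle points themselves. At each one the reacting atoms form a ring of five atoms. Bond orders are Wiberg bond orders in the IAO basis and charges are IAO charges, at B3LYP-D3(BJ)/def2-SVP. The transition state is early in both paths. Taking the new bonds one path at a time, N5-C2 has made 29% of its change in bond order at the transition state of the substituted carbon at substituted nitrogen path, and N4-C3 has made 39% of its change in bond order. Over on the other path, N5-C3 has made 31% of its change in bond order at the transition state of the substituted carbon at terminal nitrogen path, and N4-C2 has made 37% of its change in bond order.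

Charges next, beginning at the aryl-bearing nitrogen. The charge on N5 at the transition state of the substituted carbon at substituted nitrogen path, -0.20 e, is more negative than that at the transition state of the substituted carbon at terminal nitrogen path, -0.17 e. At the bare nitrogen, the charge on N4 at the transition state of the substituted carbon at substituted nitrogen path, -0.13 e, and that at the transition state of the substituted carbon at terminal nitrogen path, -0.14 e, are about the same. The alkene carbons on the one path show C2 with a charge of -0.06 e at the transition state of the substituted carbon at substituted nitrogen path alongside C3 with a charge of -0.29 e. Those on the other path show C2 with a charge of -0.12 e at the transition state of the substituted carbon at terminal nitrogen path alongside C3 with a charge of -0.24 e.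

Then the two rings, measured against the starting pair. The reaction energy in electronic energy between the separate, relaxed molecules of the two sides at ωB97M-V/def2-TZVP//B3LYP-D3(BJ)/def2-SVP in the gas phase on the substituted carbon at substituted nitrogen path, -32.2 kcal/mol, and that on the substituted carbon at terminal nitrogen path, -32.8 kcal/mol, are about the same.

The barriers can also be read off the geometry optimisation itself: the barrier in electronic energy above the separated molecules at B3LYP-D3(BJ)/def2-SVP in the gas phase on the substituted carbon at terminal nitrogen path, 13.1 kcal/mol, is higher than that on the substituted carbon at substituted nitrogen path, 11.9 kcal/mol.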